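`CC(C)[N+:8](=[CH2:2])[B-:6](F)(F)[CH2:1]/[CH:3]=[CH:7]/C>>CC(C)[N:8]([CH2:2][C@H:7](C)[CH:3]=[CH2:1])[B:6](F)F`

`C[N+:8](=[CH2:2])[B-:6](F)(F)[CH2:1]/[CH:3]=[CH:7]/C>>C[N:8]([CH2:2][C@@H:7](C)[CH:3]=[CH2:1])[B:6](F)F`

The two reactions shown share their class: either one, taken from left to right as drawn, is a transfer of the allyl group from boron to the imine carbon within the adduct of an allylborane with an imine, over a ring of six, giving an aminoborane.

The single change between the two structures is the group on N8: an isopropyl group in the isopropyl member, a methyl group in the methyl member. On the left-hand side of each reaction stands one molecule with a formal positive charge on N8 and a formal negative charge on B6. There N8 carries a double bond to the methylene carbon C2 and a single bond to B6. B6 also carries two fluorine atoms and C1, the end of a four-carbon chain whose double bond lies between C3 and C7 and whose methyl group sits on C7. On the right-hand side of each reaction stands one molecule with no formal charges. In both members the right-hand side has the new bond C7-C2, and C1-B6 is gone. C3-C1 rises to a double bond, C7-C3 drops to a single bond, and N8-C2 drops to a single bond. On both sides the varied group stands directly on N8, an atom whose bonds change, one bond away from C2 and from B6.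

Right-hand side less left-hand side, taken between the reactant and the product, each at its lowest located minimum: that is either member's reaction energy; what is compared throughout is the electronic reaction energy in the gas phase; structures are not part of the comparison: reactants and products are those optimised at B3LYP-D3(BJ)/def2-SVP for both levels; lower means further towards the negative; at 1.0 kcal/mol or less apart, two reaction energies are too close to call.

At B3LYP/def2-SVP the isopropyl member shows a reaction energy of -22.1 kcal/mol, the methyl member one of -22.3 kcal/mol, 0.2 kcal/mol from each other: no lower member is named.

The reaction energies at B3LYP-D3(BJ)/def2-SVP are -22.3 kcal/mol (the isopropyl member) and -23.4 kcal/mol (the methyl member): the methyl member is lower in reaction energy by 1.1 kcal/mol.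

On paper, the methyl member's reaction forwards and the isopropyl member's backwards add up to an exchange, whose energy is the methyl member's reaction energy less the isopropyl member's.

From B3LYP/def2-SVP to B3LYP-D3(BJ)/def2-SVP, -0.2 kcal/mol is the shift of the isopropyl member's reaction energy and -1.1 kcal/mol that of the methyl member's; the difference was -0.2 kcal/mol and becomes -1.1 kcal/mol: a change of 0.9 kcal/mol.

From 134 reactions of this class 182 pairs were formed and counted: one reaction energy shifts by 0.6 kcal/mol and a pair's difference by 0.6 kcal/mol (median sizes); in eight pairs out of ten the difference changes by 1.5 kcal/mol at most; of 123 pairs with a lower member at B3LYP/def2-SVP, that member is still the lower at B3LYP-D3(BJ)/def2-SVP in 85, the other one in 3, and the call is too close in 35; the pairs counted for the class include this pair.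

If a pair is a new one of this class, take the difference at B3LYP-D3(BJ)/def2-SVP to be its value at B3LYP/def2-SVP: within 1.5 kcal/mol of that value eight times out of ten; the ranking is kept in 85 of 123 ranked pairs; for a single reaction energy the median shift, 0.6 kcal/mol, is not above the 0.6 kcal/mol by which a difference changes; the accuracy of either level is not what these counts test.

This pair's own difference changes by 0.9 kcal/mol between the two settings, within the rule's 1.5 kcal/mol; the call is too close at B3LYP/def2-SVP; at B3LYP-D3(BJ)/def2-SVP the lower reaction energy belongs to the methyl member.

How often such an estimate holds was counted on some computed cases of the class; for further cases it may hold less often.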